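The forecaster had the drawing of the cage `CC[C@@H]1[C@@H](C=O)[C@H:2]2[N:5]=[N:4][C@:8]1(C)[N:3]=[N:7]2`, the list of bonds that change, the level and the medium. It had no number from the calculation. A drawing cannot tell you how high the climb is, how long the breaking bonds get before they give way, or where on the path the top lies.

Here is what the drawing does show. The cage contains a six-membered ring with two saturated carbons, one bearing an ethyl group and the other a formyl group. The rest of that ring is C2, N5, N4 and C8, with a double bond between N5 and N4. A second nitrogen-nitrogen double bond, between N3 and N7, bridges C8 and C2. A methyl group stands on C8, and C2 carries a hydrogen. The products are the opened ring `CC[C@H]1[C:8](C)=[N:4][N:5]=[CH:2][C@@H]1C=O` and a free nitrogen molecule, `[N:7]#[N:3]`. C8-N3 and N7-C2 break. C8-N4 rises to a double bond, and so does C2-N5. N5-N4 drops to a single bond, and N3-N7 rises to a triple bond.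

From these structures one would expect a strong pull toward products, since the cage should give up free nitrogen and gain a conjugated ring. The forecaster reasoned that so strong a pull should place the transition state early on the path. It expected the two breaking bonds to be stretched only a limited way at that point. The forecaster expected C8-N3 to stretch beyond N7-C2 because it thought the bond at the methyl-bearing carbon a little weaker. The forecaster judged that the pull and the weak links from carbon to nitrogen should make the barrier easy to cross.

Now the calculation. What follows is free energy (low modes after Grimme, 1 atm) at PBE0-D3(BJ)/def2-TZVP on geometries from B3LYP-D3(BJ)/def2-SVP in the gas phase wherever nothing else is named, with each barrier counted from the minimum at the reactant end of the path. Start with the energy of the step as a whole, from cage to products, where the calculation has a -32.9 kcal/mol reaction energy in free energy (low modes after Grimme, 1 atm) between the minima at the two ends of the path at PBE0-D3(BJ)/def2-TZVP//B3LYP-D3(BJ)/def2-SVP in the gas phase. The climb on the way there is a barrier in free energy (low modes after Grimme, 1 atm) above the minimum at the reactant end of the path at PBE0-D3(BJ)/def2-TZVP//B3LYP-D3(BJ)/def2-SVP in the gas phase that comes to 10.2 kcal/mol. The blind forecast of 14.0 kcal/mol for the barrier in free energy (low modes after Grimme, 1 atm) above the minimum at the reactant end of the path at PBE0-D3(BJ)/def2-TZVP//B3LYP-D3(BJ)/def2-SVP in the gas phase was 3.8 kcal/mol too high.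

Next comes the shape of the path. The path runs in one stage, and the saddle point has a single imaginary frequency of 528i cm-1.

Now the two bonds that have to let go, one at a time. At the methyl-bearing carbon, the cage has C8-N3 measuring 1.48 Å at the reactant end of the path, and the saddle point has C8-N3 measuring 1.82 Å at the transition state. The forecast of 2.08 Å for C8-N3 was 0.26 Å too long. The other bridgehead, the one with the hydrogen, starts with N7-C2 measuring 1.47 Å at the reactant end of the path and reaches N7-C2 measuring 1.80 Å at the transition state. The forecast of 2.02 Å for N7-C2 was 0.22 Å too long.

Lengths alone do not say how far the electrons have moved. Charges are IAO charges and bond orders are Wiberg bond orders in the IAO basis, at B3LYP-D3(BJ)/def2-SVP. The two breaking bonds show a C8-N3 bond order of 0.55 at the transition state and an N7-C2 bond order of 0.57. The departing pair of nitrogens shows an N3-N7 bond order of 2.34. In the ring that stays behind, the saddle point carries a C8-N4 bond order of 1.25, a C2-N5 bond order of 1.27 and an N5-N4 bond order of 1.55. As for the charges on the departing pair, N3 carries -0.11 e on N3 at the reactant end of the path and then -0.06 e on N3 at the transition state. Its partner N7 carries -0.11 e on N7 at the reactant end of the path and then -0.05 e on N7 at the transition state.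

The motion at the top is shared out evenly: of the stretching of the two breaking bonds in the imaginary mode, C8-N3 makes up 49%. Along the path C8-N3 and N7-C2 change together, and the saddle point has a synchronicity of 0.98 at the transition state. In terms of progress, C8-N3 stands at 43% of its change in bond order at the transition state, and N7-C2 stands at 41% of its change in bond order. The two breaking bonds have made 42% of their change in bond order on average. Turning to the position of the transition state on the path, the blind forecast that the transition state would be early does not hold: this is a central transition state. For steps of this kind the more reliable ωB97M-V/def2-TZVP puts the reaction energy about 7 kcal/mol lower than PBE0-D3(BJ)/def2-TZVP does, which would make it about -40 kcal/mol in free energy for this step.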